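Start with me at the reactant end, where two separate molecules lie side by side and every bond is still as drawn. One of them is `CC(=O)[CH:1]=[N+:3]=[N-:6]`. Look along its chain: an acetyl group hangs on C1, C1 is double-bonded to N3, and N3 is double-bonded to the terminal N6. N3 carries the formal positive charge and N6 the negative one. The other molecule is `COC[C:9](C)=[CH2:2]`. Its double bond joins the methylene end C2 to C9, and C9 bears both a methyl group and the methoxymethyl group.

Now look at the product, `COC[C@:9]1(C)[N:6]=[N:3][C@@H:1](C(C)=O)[CH2:2]1`. What has to happen to get there? C1-C2 forms, and N6-C9 forms. These are the two new bonds, and with them a ring closes. Count the ring in the drawn product: C1, C2, C9, N6, N3, five atoms. C1-N3 drops to a single bond, and C2-C9 drops to a single bond. In the product C1 carries the acetyl group and a hydrogen, while C9 keeps its methyl and methoxymethyl groups beside the new link to nitrogen. The formal charges on the two nitrogen atoms are gone.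

That leaves you with questions which the drawings do not answer. Where on the path does the transition state lie? How far have the two new bonds come there? How high is the barrier? Does everything happen in one go, or is there a pause on the way?

Two conventions, and then we walk. For the bonds, bond orders are Wiberg bond orders in the IAO basis. For the energies, energies are given in electronic energy at B3LYP-D3(BJ)/def2-SVP in the gas phase, unless something else is named, and a barrier is counted from the complex of the two partners.

Take a point close to the reactant end and look at the two gaps that have to close, one between carbon and carbon, one between nitrogen and carbon. In the calculation, 5% into the stretch of the path in which the bonds change, the electronic energy at B3LYP-D3(BJ)/def2-SVP in the gas phase stands at 11.6 kcal/mol above the complex of the two partners; C1-C2 is 2.59 Å long (bond order 0.07), N6-C9 is 2.53 Å long (0.06).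

Keep your eye on these two distances as we go on. Where is the top? According to the computed path, the transition state comes at 38% of the stretch of the path in which the bonds change. At that point the reacting atoms form a ring of five atoms, with the acetyl carbonyl group in the s-trans arrangement relative to the C1-N3 bond. What does that position say about its character? Judged by how far the bond changes have come, the transition state is early. And which of the two new bonds has come further there? C1-C2 and N6-C9 are about equally far along at the transition state.

How high is that top? The path's own level yields a barrier in electronic energy above the complex of the two partners at B3LYP-D3(BJ)/def2-SVP in the gas phase that comes to 20.4 kcal/mol. A second level on the same geometry gives a barrier in electronic energy above the complex of the two partners at ωB97M-V/def2-TZVP//B3LYP-D3(BJ)/def2-SVP in the gas phase that comes to 23.2 kcal/mol.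

Beyond the top, ask where each new bond reaches its midpoint. For the carbon-carbon bond, C1-C2 is half changed at 47% of the stretch of the path in which the bonds change. For the nitrogen-carbon bond, N6-C9 is half changed at 51% of that stretch. Is there a pause anywhere? Along the path the bonds change in one stage.

Finally go to the product end and look once more at the same two distances, now inside the ring. There, 96% into the stretch of the path in which the bonds change, the electronic energy at B3LYP-D3(BJ)/def2-SVP in the gas phase stands at 12.8 kcal/mol below the complex of the two partners; C1-C2 is 1.58 Å long (bond order 0.95), N6-C9 is 1.66 Å long (0.86).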